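What happens between these two molecules, and how high is the barrier of the step?

Start with what sits at the reacting atoms as drawn: `[H]/[N:2]=[NH+:9]\[CH2-:7].N[CH:3]=O>>N[C:3](=O)[CH2:7][NH:9][NH2:2]`. The bonds that change in this step: a carbon-carbon bond forms, a hydrogen-nitrogen bond forms, a carbon-hydrogen bond breaks and a nitrogen-nitrogen double bond becomes a single bond; the members of its class, steps that start from two molecules, drawn from a public data set and recomputed here, share this pattern. The class takes in which changing bonds share an atom and leaves out all else in a structure; in size the members go up to 9 non-hydrogen atoms.

One molecule, `[H]/[N:2]=[NH+:9]\[CH2-:7]`, is an open chain of three heavy atoms. N2 stands at one end and bears one hydrogen. A double bond joins it to the central N9, which bears one hydrogen and a formal positive charge. At the other end stands C7, a methylene carbon with a formal negative charge, joined to N9 by a single bond. The partner is formamide, `N[CH:3]=O`. Its carbon, C3, bears a double-bonded oxygen, an amino group and the hydrogen H3.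

In this step C7-C3 forms, joining the two molecules through carbon. C3-H3 breaks, and the new bond N2-H3 forms at the far end of the chain. N9-N2 drops to a single bond. At the saddle point, the reacting atoms C3, C7, N9, N2 and H3 form a ring of five atoms. The product, `[NH2:2][NH:9][CH2:7][C:3](N)=O`, is a single open chain with no formal charges: C3 bears C7 where it bore H3, and N2 is an amino group with two hydrogens.

B3LYP-D3(BJ)/def2-SVP for energies, geometries and harmonic frequencies alike, ideal gases at 298.15 K and 1 atm each; in this class two molecules meet at the saddle point, and barriers count from the separated molecules. To the electronic barrier are added the changes in zero-point energy and thermal enthalpy and the entropy term, which is minus the temperature times the change in entropy. In free energy the barrier of this step reads 33.9 kcal/mol, in electronic energy 23.2 kcal/mol: they differ by the correction, +10.7 kcal/mol. +12.0 kcal/mol is the entropy term by itself: where two molecules moved and turned freely, one unit does so at the saddle point, and the rest has become vibration. In the 36 steps counted for this class the median correction is +9.2 kcal/mol, four in five from +8.4 kcal/mol to +10.7 kcal/mol; this step's correction lies at the upper end of that range. Adding 9.2 kcal/mol to the electronic barrier of each of these steps gave the one in free energy to within 1.5 kcal/mol in at least four cases in five: the margin to keep. 23.2 kcal/mol plus 9.2 kcal/mol makes 32.4 kcal/mol; computed: 33.9 kcal/mol; the gap, 1.5 kcal/mol, lies inside the margin.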